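Where on its path does the saddle point of the step below lie, and where does that place it among the steps of its class? As drawn in `CCC(=O)[C@:4]1(C)[CH:1]=[CH:8][CH2:9][S:7]1(=O)=O>>CCC(=O)/[C:4](C)=[CH:1]/[CH:8]=[CH2:9].O=[S:7]=O`, C4 carries a methyl group and a propanoyl group, whose carbonyl carbon is bonded directly to C4, besides its ring bonds to S7 and C1. C9 is a methylene carbon with two hydrogens, bonded to S7 and C8. S7 is the sulfur of a sulfone group and bears two oxygens, each drawn with a double bond. C1 stands next to C4 and C8 next to C9; C1 and C8 each carry one hydrogen and are joined by the ring double bond.

As drawn, from left to right, this step is a cheletropic loss of sulfur dioxide from a 3-sulfolene to a diene.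

The reactant `CCC(=O)[C@:4]1(C)[CH:1]=[CH:8][CH2:9][S:7]1(=O)=O` is a five-membered ring made of C4, C1, C8, C9 and S7, and C4 is drawn as a stereocentre. The products are the diene `[CH2:9]=[CH:8]/[CH:1]=[C:4](\C)C(=O)CC` and sulfur dioxide `O=[S:7]=O`. Two bonds break, C4-S7 and C9-S7, and both of them end at S7. S7 leaves the ring with its two oxygens. No pair of atoms that stands apart in the reactant becomes bonded in the products. The change in the carbon chain is a shift of double bonds: C4-C1 rises to a double bond, C8-C9 rises to a double bond, and C1-C8 drops to a single bond. The four carbons C4, C1, C8 and C9 then form the open chain of the diene. In that chain C9 is a methylene end with its two hydrogens, and C4 is the other end, carrying the methyl group and the propanoyl group it had in the reactant. The carbonyl carbon of the propanoyl group thus stands on a carbon of the new C4-C1 double bond, and that double bond is drawn with its configuration specified. The two carbons that part from sulfur are therefore unlike as drawn: C4 carries the methyl group and the propanoyl group, and C9 carries two hydrogens.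

A bond's progress is the share made of its change in Wiberg bond order from end to end of the path; the energies, electronic, in the gas phase, at B3LYP-D3(BJ)/def2-SVP, count from the minimum at the reactant end of the path. 19.2 kcal/mol is the barrier, -2.1 kcal/mol the reaction energy. The saddle point in numbers: C4-S7 2.44 Å (bond order 0.26) and C9-S7 2.26 Å (bond order 0.37). On the mean the two breaking bonds have come 57% of their way at the saddle point; the 495 steps of its class computed alike show a median of 54%, eight of ten between 49% and 58%: this step lies at the upper edge of that span, within a point of its end. These steps split at their median reaction energy, +1.0 kcal/mol: the half with the lower reaction energies has its saddle points at a median of 54%, the other half at 55%: within a point of each other: in this class the two halves do not part; this step is of the half with the lower reaction energies. Beside two other classes computed alike, from the most downhill on, each with its median reaction energy and the median of how far the bonds have come at its saddle points: a 1,3-dipolar cycloaddition of a nitrile imine to a nitrile, 63 steps: -79.2 kcal/mol, 17%; a 1,3-dipolar cycloaddition of an azide to an alkene, 507 steps: -20.3 kcal/mol, 35%; this step's class, 495 steps: +1.0 kcal/mol, 54%. Eight of ten or more of the steps of this step's class keep within 5 points of its median; allow for as much on a next step of the class. With the geometries unchanged, a better level, ωB97M-V/def2-TZVP, gives this step a barrier of 33.4 kcal/mol and a reaction energy of +9.8 kcal/mol. In electronic energy the step is therefore uphill, not downhill. At ωB97M-V/def2-TZVP the median reaction energy for this step's class would be about +14 kcal/mol in place of +1.0 kcal/mol.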